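Notes to self on `C1COC([C:5]([O:6][CH2:4][CH:9]=[CH2:8])=[CH2:1])O1>>C1COC([C:5](=[O:6])[CH2:1][CH2:8][CH:9]=[CH2:4])O1`. Reading the reactant `C1COC([C:5]([O:6][CH2:4][CH:9]=[CH2:8])=[CH2:1])O1` as drawn: C5 carries three things, namely the terminal methylene C1 by a double bond, the ether oxygen O6, and a five-membered ring holding two oxygens, attached through the carbon that lies between them. O6 is bonded on its other side to the methylene C4, which leads on to C9 and the terminal methylene C8. That chain C1, C5, O6, C4, C9, C8 is the reacting set.

What has to happen to reach `C1COC([C:5](=[O:6])[CH2:1][CH2:8][CH:9]=[CH2:4])O1`? C1-C8 forms and O6-C4 breaks. C5-O6 rises to a double bond, giving the ketone next to the ring with two oxygens. C4-C9 rises to a double bond. C1-C5 drops to a single bond, and C9-C8 drops to a single bond. The ring substituent on C5 is untouched on both sides of the arrow. At the transition state the reacting atoms form a ring of six atoms, in a chair shape.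

Questions to keep apart: how high is the saddle point, from which minimum is that height counted, and what does each level say for the same geometries?

Convention for these notes: barriers are counted from the reactant at its lowest located minimum; unless something else is named they are given in electronic energy, in the gas phase, at ωB97M-V/def2-TZVP//B3LYP-D3(BJ)/def2-SVP. With that zero, the chair saddle point has a barrier in electronic energy above the reactant at its lowest located minimum at ωB97M-V/def2-TZVP//B3LYP-D3(BJ)/def2-SVP in the gas phase that comes to 30.4 kcal/mol.

Now the starting point of the count. There is one molecule here, yet the minimum where the path ends on the reactant side is a starting point of its own. Counted from there, the same saddle point shows a barrier in electronic energy above the minimum at the reactant end of the path at ωB97M-V/def2-TZVP//B3LYP-D3(BJ)/def2-SVP in the gas phase that comes to 27.4 kcal/mol.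

Next the level of theory, back at the usual zero: keeping the structures of the saddle point and of the minima on both sides as B3LYP-D3(BJ)/def2-SVP gave them, the barrier in electronic energy above the reactant at its lowest located minimum in the gas phase is 24.3 kcal/mol at B3LYP-D3(BJ)/def2-SVP, 31.3 kcal/mol at M06-2X/def2-TZVP, 27.0 kcal/mol at PBE0-D3(BJ)/def2-SVP and 30.4 kcal/mol at ωB97M-V/def2-TZVP. For the shifts against the level of the geometry, in electronic energy in the gas phase, the change from B3LYP-D3(BJ)/def2-SVP to PBE0-D3(BJ)/def2-SVP//B3LYP-D3(BJ)/def2-SVP raises the barrier, counted from the reactant at its lowest located minimum, by 2.7 kcal/mol. As for the other functional, in electronic energy in the gas phase, the change from B3LYP-D3(BJ)/def2-SVP to M06-2X/def2-TZVP//B3LYP-D3(BJ)/def2-SVP raises the barrier, counted from the reactant at its lowest located minimum, by 7.0 kcal/mol.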